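`[CH3:5][OH:8].C/[N:1]=[CH:4]/c1cccc(OC(F)(F)F)c1`

Methanol brings the carbon C5, which bears H5 and the hydroxyl oxygen O8, and O8 carries H8. In the imine, N1 carries a methyl group. C4 carries one hydrogen and an aryl ring with a trifluoromethoxy group in the meta position. Drawn out, the step is `[CH3:5][OH:8].C/[N:1]=[CH:4]/c1cccc(OC(F)(F)F)c1>>[CH2:5]=[O:8].C[NH:1][CH2:4]c1cccc(OC(F)(F)F)c1`. The step drawn here, read from left to right, is an uncatalysed transfer of two hydrogens from an alcohol to an imine. The bonds H5-C5 and O8-H8 break, and the bonds H5-C4 and H8-N1 form. C5-O8 rises to a double bond, and C4-N1 drops to a single bond.

The forecaster reasoned that such a transfer would be demanding. It reasoned that the carbon-hydrogen bond of methanol was strong and that C4 was only modestly eager to accept the hydrogen. The forecaster expected the aryl ring to make that carbon less eager still, and it thought the trifluoromethoxy group would help a little in the opposite direction. The forecaster concluded that the barrier would be high. The forecaster reasoned that taking two hydrogens off methanol would cost energy. Adding them across the carbon-nitrogen double bond should return a similar or slightly larger amount. The forecaster concluded that the two would nearly cancel and leave a net release of energy.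

For what follows, energies are given in electronic energy at ωB97M-V/def2-TZVP//B3LYP-D3(BJ)/def2-SVP in the gas phase, unless something else is named, and a barrier is counted from the separated molecules. The step has a barrier in electronic energy above the separated molecules at ωB97M-V/def2-TZVP//B3LYP-D3(BJ)/def2-SVP in the gas phase that comes to 32.0 kcal/mol. The blind forecast of 42.0 kcal/mol for the barrier in electronic energy above the separated molecules at ωB97M-V/def2-TZVP//B3LYP-D3(BJ)/def2-SVP in the gas phase lies 10.0 kcal/mol over the calculated value.

The number now depends on the kind of energy quoted. With zero-point energy included, the step shows a barrier in electronic energy with zero-point energy above the separated molecules at ωB97M-V/def2-TZVP//B3LYP-D3(BJ)/def2-SVP in the gas phase that comes to 30.6 kcal/mol. Enthalpy brings a barrier in enthalpy above the separated molecules at ωB97M-V/def2-TZVP//B3LYP-D3(BJ)/def2-SVP in the gas phase that comes to 29.7 kcal/mol. Free energy brings a barrier in free energy (harmonic, 1 atm) above the separated molecules at ωB97M-V/def2-TZVP//B3LYP-D3(BJ)/def2-SVP in the gas phase that comes to 42.0 kcal/mol. The low-mode treatment gives a barrier in free energy (low modes after Grimme, 1 atm) above the separated molecules at ωB97M-V/def2-TZVP//B3LYP-D3(BJ)/def2-SVP in the gas phase that comes to 42.8 kcal/mol. The standard state of a free energy for dissolved species is the fixed reference concentration at which each molecule is counted. On that footing, the harmonic treatment gives a barrier in free energy (harmonic, 1 M) above the separated molecules at ωB97M-V/def2-TZVP//B3LYP-D3(BJ)/def2-SVP in the gas phase that comes to 40.1 kcal/mol. The low-mode treatment then gives a barrier in free energy (low modes after Grimme, 1 M) above the separated molecules at ωB97M-V/def2-TZVP//B3LYP-D3(BJ)/def2-SVP in the gas phase that comes to 40.9 kcal/mol.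

Next come other levels on the same structures. Keeping the structures of the saddle point and of the minima on both sides as B3LYP-D3(BJ)/def2-SVP gave them, the barrier in electronic energy above the separated molecules in the gas phase is 21.4 kcal/mol at B3LYP-D3(BJ)/def2-SVP, 23.7 kcal/mol at B3LYP-D3(BJ)/6-31G(d), 20.3 kcal/mol at PBE0-D3(BJ)/def2-SVP, 24.5 kcal/mol at PBE0-D3(BJ)/def2-TZVP and 32.0 kcal/mol at ωB97M-V/def2-TZVP. Measured against the level of the geometry, going from B3LYP-D3(BJ)/def2-SVP to B3LYP-D3(BJ)/6-31G(d)//B3LYP-D3(BJ)/def2-SVP, in electronic energy in the gas phase, raises the barrier, counted from the separated molecules, by 2.3 kcal/mol. In the same comparison, going from B3LYP-D3(BJ)/def2-SVP to PBE0-D3(BJ)/def2-SVP//B3LYP-D3(BJ)/def2-SVP, in electronic energy in the gas phase, lowers the barrier, counted from the separated molecules, by 1.1 kcal/mol, and going from B3LYP-D3(BJ)/def2-SVP to PBE0-D3(BJ)/def2-TZVP//B3LYP-D3(BJ)/def2-SVP, in electronic energy in the gas phase, raises the barrier, counted from the separated molecules, by 3.1 kcal/mol.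

Continuum solvent comes last. Going from the gas phase to a conductor-like polarizable continuum model of acetonitrile at B3LYP-D3(BJ)/def2-SVP, in electronic energy, moves the barrier, counted from the separated molecules, by 1.0 kcal/mol, which counts as about the same, and going from the gas phase to the SMD (solvation model based on density) continuum model of acetonitrile at B3LYP-D3(BJ)/def2-SVP, in electronic energy, moves the barrier, counted from the separated molecules, by 0.6 kcal/mol, which counts as about the same. In the same way, going from the gas phase to a conductor-like polarizable continuum model of toluene at B3LYP-D3(BJ)/def2-SVP, in electronic energy, moves the barrier, counted from the separated molecules, by 0.6 kcal/mol, which counts as about the same, and going from the gas phase to the SMD (solvation model based on density) continuum model of toluene at B3LYP-D3(BJ)/def2-SVP, in electronic energy, moves the barrier, counted from the separated molecules, by 0.4 kcal/mol, which counts as about the same.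

That leaves where the step leads. The step ends with a reaction energy in electronic energy between the minima at the two ends of the path at ωB97M-V/def2-TZVP//B3LYP-D3(BJ)/def2-SVP in the gas phase that comes to 4.0 kcal/mol. The same minima show a reaction energy in electronic energy between the minima at the two ends of the path at B3LYP-D3(BJ)/def2-SVP in the gas phase that comes to 6.5 kcal/mol. The calculation also has a reaction energy in electronic energy between the separate, relaxed molecules of the two sides at ωB97M-V/def2-TZVP//B3LYP-D3(BJ)/def2-SVP in the gas phase that comes to 3.0 kcal/mol. As for the balance of the step, the blind forecast of -4.0 kcal/mol for the reaction energy in electronic energy between the separate, relaxed molecules of the two sides at ωB97M-V/def2-TZVP//B3LYP-D3(BJ)/def2-SVP in the gas phase lies 7.0 kcal/mol under the calculated value.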